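Reading `CC[C:8]#[N+:6][N-:2]C.CC(=O)[N:5]=[C:9]=[S:4]>>CC[c:8]1[n:6][n:2](C)[c:9](=[S:4])[n:5]1C(C)=O`, the bonds to make are C8-N5 and N2-C9, and nothing has to break outright. As drawn, from left to right, this step is a 1,3-dipolar cycloaddition of a nitrile imine to an isothiocyanate. This way round at the carbon-nitrogen double bond is one of several ways in which these two partners could add: at either double bond of the isothiocyanate group, and either way round at each; calculation alone does not settle which way such partners take in an experiment. Partner A is `CC[C:8]#[N+:6][N-:2]C`, which bears N2, N6 and C8, and partner B is `CC(=O)[N:5]=[C:9]=[S:4]`, which bears S4, N5 and C9.

Now the groups around the reacting atoms. In partner A, an ethyl group sits on C8 and a methyl group on N2; the drawing puts a formal plus charge on N6 and a formal minus charge on N2. In partner B, N5 carries the acetyl group, and C9 stands between N5 and S4 with a double bond to each. The product is drawn with a five-membered ring. C9-S4 stands outside that ring, N5-C9 drops to a single bond, and C8-N6 drops from a triple to a double bond.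

Three things are open from the drawing alone. Does the path stop at an intermediate on the way to the ring? In what order do the two new bonds form? Which partner hands electrons to the other?

In the calculation, the path has a single stage. The saddle point has 2.66 Å for C8-N5 and 2.16 Å for N2-C9 at the transition state. The path ends with C8-N5 measuring 1.41 Å at the product end of the path and N2-C9 measuring 1.36 Å.

For what follows, charges are IAO charges and bond orders are Wiberg bond orders in the IAO basis, at B3LYP-D3(BJ)/def2-SVP. How far has each new bond come? C8-N5 has made 5% of its change in bond order at the transition state, and N2-C9 has made 22% of its change in bond order. The old multiple bonds in the same structure show a bond order of 2.27 for C8-N6 and a bond order of 1.82 for N5-C9. As for the sequence, along the path N2-C9 changes before C8-N5, and the transition state is early.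

Next, the flow of electrons. At the saddle point, partner A has given up 0.26 e of charge at the transition state, and partner B has taken up 0.26 e of charge at the transition state. On the orbital side, the gap from the HOMO of partner A to the LUMO of partner B at B3LYP-D3(BJ)/def2-SVP, 3.7 eV, is smaller than the gap from the HOMO of partner B to the LUMO of partner A at B3LYP-D3(BJ)/def2-SVP, 7.4 eV.

What does it cost to bend each partner into shape, and how high is the climb? The setting, unless another is named: electronic energy, ωB97M-V/def2-TZVP//B3LYP-D3(BJ)/def2-SVP, the gas phase, with a barrier measured from the complex of the two partners. For the bending, the electronic distortion energy of partner A at B3LYP-D3(BJ)/def2-SVP in the gas phase, 6.7 kcal/mol, is smaller than that of partner B, 12.0 kcal/mol. Set against that cost is an electronic interaction energy of -20.4 kcal/mol between the two distorted partners at the transition state at B3LYP-D3(BJ)/def2-SVP in the gas phase. For the step itself, the calculation gives a barrier of 9.8 kcal/mol at ωB97M-V/def2-TZVP//B3LYP-D3(BJ)/def2-SVP in the gas phase, in electronic energy, above the complex of the two partners. Where does the step end? Past the saddle point comes a reaction energy of -79.2 kcal/mol at ωB97M-V/def2-TZVP//B3LYP-D3(BJ)/def2-SVP in the gas phase, in electronic energy, between the minima at the two ends of the path.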